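At the reactant end of the path lie the two partners, the nitrone `CC[N+:8](=[CH2:1])[O-:7]` and the thiocarbonyl compound `C[CH:2]=[S:4]`. In the nitrone, N8 carries an ethyl group, a double bond to the methylene carbon C1 and a single bond to O7; N8 bears the formal positive charge and O7 the formal negative one. In the other partner, C2 carries a methyl group and a hydrogen and is double-bonded to S4. The reaction is drawn as `CC[N+:8](=[CH2:1])[O-:7].C[CH:2]=[S:4]>>CC[N:8]1[CH2:1][S:4][C@H:2](C)[O:7]1`. As drawn, from left to right, this step is a 1,3-dipolar cycloaddition of a nitrone to a thiocarbonyl group.

Two bonds form: C1-S4 links the methylene carbon to sulfur, and O7-C2 links the nitrone oxygen to the thiocarbonyl carbon. C1-N8 drops to a single bond, and so does S4-C2, while N8-O7 is drawn as a single bond on both sides. The formal charges on N8 and O7 are absent from the drawn product `CC[N:8]1[CH2:1][S:4][C@H:2](C)[O:7]1`, which holds a ring of five atoms: N8, C1, S4, C2 and O7. The ethyl group stays on N8, the methyl group stays on C2, and C2 is a stereocentre as drawn.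

For the path itself, energies are given in electronic energy at B3LYP-D3(BJ)/def2-SVP in the gas phase, unless something else is named, and a barrier is counted from the complex of the two partners; the bond orders are of Wiberg's kind, in the IAO basis. The atoms to look at are the pair C1 and S4 and the pair O7 and C2. 1% into the stretch of the path in which the bonds change, the electronic energy at B3LYP-D3(BJ)/def2-SVP in the gas phase stands at 0.4 kcal/mol above the complex of the two partners; C1-S4 is 2.90 Å long (bond order 0.10), O7-C2 is 2.40 Å long (0.14).

The transition state in the calculation is endo, with the methyl group as reference group, and its reacting atoms form a ring of five atoms. Where does this transition state lie on the path? The transition state comes at 36% of the stretch of the path in which the bonds change. How high is the barrier there? The calculation gives a 1.6 kcal/mol barrier in electronic energy above the complex of the two partners at B3LYP-D3(BJ)/def2-SVP in the gas phase. Beside it stands a 3.0 kcal/mol barrier in electronic energy above the complex of the two partners at ωB97M-V/def2-TZVP//B3LYP-D3(BJ)/def2-SVP in the gas phase. How far have the bond changes come at the transition state? Judged by how far the bond changes have come at the transition state, 28% on average (under 40% early, over 60% late), the transition state is early; the per cent of the stretch says where it lies on the way, which is another measure. The path runs in one stage.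

Past the transition state, C1, S4, O7 and C2 remain the atoms to look at. 74% into the stretch of the path in which the bonds change, the electronic energy at B3LYP-D3(BJ)/def2-SVP in the gas phase stands at 6.8 kcal/mol below the complex of the two partners; C1-S4 is 2.27 Å long (bond order 0.65), O7-C2 is 1.62 Å long (0.77). The point at 74% of that stretch is not the path's end: its energy stands 13.4 kcal/mol above the minimum at the product end of the path. The step has a reaction energy of -20.2 kcal/mol in electronic energy between the minima at the two ends of the path at B3LYP-D3(BJ)/def2-SVP in the gas phase.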